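`C/C(CC#N)=[C:4]1\[CH2:5][C:9](=O)[O:2]1`

The bonds at issue are C5-C9 and O2-C4, the two that have to break, and none has to form: `C/C(CC#N)=[C:4]1\[CH2:5][C:9](=O)[O:2]1>>CC(CC#N)=[C:4]=[CH2:5].O=[C:9]=[O:2]`. The step drawn here, read from left to right, is a loss of carbon dioxide from a 4-alkylidene beta-lactone to an allene. The reactant holds a four-membered ring of C4, C5, C9 and O2. C4 is bonded to O2 and to C5 within the ring, and outside it carries a carbon-carbon double bond to a carbon that bears a methyl group and a cyanomethyl group. C5 is a methylene group between C4 and C9. C9 is the carbonyl carbon of the ring, with a doubly bonded oxygen of its own and a single bond to O2, which bridges C9 and C4. C5-C9 and O2-C4 share no atom, and each of them breaks in this one step. C5-C4 rises to a double bond, and C4, now bonded to no oxygen, bears two double bonds, the other one to the carbon with the methyl and cyanomethyl groups, while C5 is a methylene end. C9-O2 rises to a double bond, and C9 departs in carbon dioxide, doubly bonded to both its oxygens. Measured from the reactant at its lowest located minimum, the two barriers share one level, B3LYP-D3(BJ)/def2-SVP, which also gave geometries and harmonic frequencies; the gas counts as ideal, 1 atm, 298.15 K; in this class one molecule passes through the saddle point. A Gibbs free energy of activation adds to the electronic barrier the changes in zero-point energy, thermal enthalpy and, times minus the temperature, entropy. In electronic energy the barrier is 47.1 kcal/mol, in free energy 43.3 kcal/mol: this step's correction comes to -3.8 kcal/mol. -1.3 kcal/mol is the entropy term by itself: translation and nearly all rotation of the single molecule carry through to the saddle point unchanged. The class is counted over 60 steps: their median correction is -3.9 kcal/mol, and four in five of them fall between -4.5 kcal/mol and -3.1 kcal/mol; the step told here lies inside that range. An estimate for a further step of the class: its electronic barrier with 3.9 kcal/mol taken off, give or take 0.8 kcal/mol; at least four counted steps in five bear that out. For this step the median correction gives 43.2 kcal/mol, the computed barrier 43.3 kcal/mol: a gap of 0.1 kcal/mol, inside the margin.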